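The bonds to make and break in `C[c:11]1[n:2][cH:8][cH:4][n:9][n:10]1.CO/[CH:6]=[CH:3]/[N+](=O)[O-]>>CO[C@H:6]1[C@@:11]2(C)[N:2]=[CH:8][C@H:4]([N:9]=[N:10]2)[C@@H:3]1[N+](=O)[O-]`: C11-C6 and C4-C3 form, and no bond breaks outright. Reading the left side, the methyl group stands on C11, between N2 and N10. C4 carries a hydrogen, lies between C8 and N9, and sits straight across the six-membered ring from C11. On the alkene, C6 bears the methoxy group and C3 bears the nitro group. C6 goes to C11 and C3 goes to C4.

In the product, C11 and C4 are bridgeheads with three two-atom bridges between them: N2 and C8, N10 and N9, C6 and C3. C6-C3 drops to a single bond. In the old ring, C11-N10, C11-N2, N9-C4 and C8-C4 drop to single bonds, while N10-N9 rises to a double bond, and so does N2-C8.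

The step drawn here, read from left to right, is a Diels-Alder reaction of an azine with an alkene or allene.

The saddle point and the minima on both sides were optimised at B3LYP-D3(BJ)/def2-SVP, and every other level here is a single point on those geometries. How high is the saddle point at the geometry's own level? What does each other level give for it, and how far does each stand from that first number? What do the levels give for the product side?

One convention for these notes: unless the sentence names something else, read every energy as electronic energy at B3LYP-D3(BJ)/def2-SVP in the gas phase and every barrier as measured from the separated molecules.

Barriers first. I take the geometry's own level, then the level that keeps its basis set and swaps the functional, then the two levels on the other basis set, one after the other. For the saddle point as optimised, the step needs a barrier of 24.2 kcal/mol in electronic energy above the separated molecules at B3LYP-D3(BJ)/def2-SVP in the gas phase. The first single point brings a barrier of 20.6 kcal/mol in electronic energy above the separated molecules at PBE0-D3(BJ)/def2-SVP//B3LYP-D3(BJ)/def2-SVP in the gas phase. Next comes a barrier of 29.7 kcal/mol in electronic energy above the separated molecules at M06-2X/def2-TZVP//B3LYP-D3(BJ)/def2-SVP in the gas phase. The last of the four is a barrier of 29.6 kcal/mol in electronic energy above the separated molecules at ωB97M-V/def2-TZVP//B3LYP-D3(BJ)/def2-SVP in the gas phase.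

Now the product side, in the same order of levels. The geometry's own level puts the step at a reaction energy of -5.1 kcal/mol in electronic energy between the separate, relaxed molecules of the two sides at B3LYP-D3(BJ)/def2-SVP in the gas phase. The first single point brings a reaction energy of -13.6 kcal/mol in electronic energy between the separate, relaxed molecules of the two sides at PBE0-D3(BJ)/def2-SVP//B3LYP-D3(BJ)/def2-SVP in the gas phase. Next comes a reaction energy of -6.5 kcal/mol in electronic energy between the separate, relaxed molecules of the two sides at M06-2X/def2-TZVP//B3LYP-D3(BJ)/def2-SVP in the gas phase. The last of the four is a reaction energy of -10.3 kcal/mol in electronic energy between the separate, relaxed molecules of the two sides at ωB97M-V/def2-TZVP//B3LYP-D3(BJ)/def2-SVP in the gas phase.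

Back to the barrier, now as shifts against the geometry's own level, same order again. For the level on the same basis set, in electronic energy in the gas phase, the change from B3LYP-D3(BJ)/def2-SVP to PBE0-D3(BJ)/def2-SVP//B3LYP-D3(BJ)/def2-SVP lowers the barrier, counted from the separated molecules, by 3.6 kcal/mol. Next, in electronic energy in the gas phase, the change from B3LYP-D3(BJ)/def2-SVP to M06-2X/def2-TZVP//B3LYP-D3(BJ)/def2-SVP raises the barrier, counted from the separated molecules, by 5.5 kcal/mol. And for the final level, in electronic energy in the gas phase, the change from B3LYP-D3(BJ)/def2-SVP to ωB97M-V/def2-TZVP//B3LYP-D3(BJ)/def2-SVP raises the barrier, counted from the separated molecules, by 5.4 kcal/mol.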